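The hydrogen member is `C[c:11]1[n:3][n:7][cH:9][n:4][n:8]1.[CH:5]#[CH:2]>>C[C@@:11]12[N:3]=[N:7][C@@H:9]([N:4]=[N:8]1)[CH:2]=[CH:5]2`, and the (trimethylsilyl)methyl member is `C[c:11]1[n:3][n:7][cH:9][n:4][n:8]1.C[Si](C)(C)C[C:2]#[CH:5]>>C[Si](C)(C)C[C:2]1=[CH:5][C@@:11]2(C)[N:3]=[N:7][C@@H:9]1[N:4]=[N:8]2`.

One class holds both reactions shown: taken from left to right as drawn, either one is a Diels-Alder reaction of an azine with an alkyne.

One group is changed: C2 carries a hydrogen in the hydrogen member and a (trimethylsilyl)methyl group in the (trimethylsilyl)methyl member. The left-hand side of each member has two molecules: a six-membered ring of four nitrogens and two carbons, with a methyl group on C11 and a hydrogen on C9, and an alkyne, C5-C2. The right-hand side has one molecule, in which C11 and C9 are joined by three two-atom bridges: N3-N7, N8-N4 and C5-C2. In both members the new bonds are C11-C5 and C9-C2, and no bond breaks as drawn. C5-C2 is a triple bond on the left and a double bond on the right. On the right, N3-N7 and N8-N4 are double bonds, and C11-N3, C11-N8, C9-N4 and C9-N7 are single bonds. The changed group stands directly on C2, an atom whose bonds change: on the left C2 is an alkyne carbon, and on the right it is an alkene carbon bonded to C9. The silicon of the group is separated from C2 by one methylene carbon.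

For both members the reaction energy is taken between the separate, relaxed molecules of the two sides, right-hand side less left-hand side; the same structures, optimised at B3LYP-D3(BJ)/def2-SVP, are used for both kinds of energy, and the harmonic frequencies come from that level; the reaction energies compared come from the single level B3LYP-D3(BJ)/def2-SVP, for the gas phase; lower means more negative or less positive, and a lower member is named only where the two differ by more than 1.0 kcal/mol; each free energy is that of ideal gases at 1 atm and 298.15 K; two molecules end as one in both reactions: translation and rotation are given up for vibration, a loss of entropy that the free energy counts and the electronic energy does not.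

In electronic energy the hydrogen member shows a reaction energy of -41.8 kcal/mol, the (trimethylsilyl)methyl member one of -40.8 kcal/mol: a difference of 1.0 kcal/mol, too close to call.

The reaction energies in free energy are -24.9 kcal/mol (the hydrogen member) and -20.8 kcal/mol (the (trimethylsilyl)methyl member); the hydrogen member's reaction energy is the lower of the two, by 4.1 kcal/mol.

The difference, the (trimethylsilyl)methyl member's reaction energy less the hydrogen member's, is what a formal exchange would cost or give: the (trimethylsilyl)methyl member's reaction forwards together with the hydrogen member's backwards.

From electronic energy to free energy, +16.9 kcal/mol is the shift of the hydrogen member's reaction energy and +20.0 kcal/mol that of the (trimethylsilyl)methyl member's; that takes the difference from +1.0 kcal/mol to +4.1 kcal/mol: a change of 3.1 kcal/mol.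

From 84 reactions of this class 100 pairs were formed and counted: the median shift of a reaction energy is 16.9 kcal/mol in size, the median change of a difference 1.0 kcal/mol; eight in ten differences change by 1.6 kcal/mol or less; 82 pairs can be ranked in electronic energy, and in free energy the ranking is unchanged in 77, reversed in none and lost, as too close, in 5; the pairs counted for the class include this pair.

For a pair of the class that was not counted, no correction is applied: the difference in electronic energy is taken over in free energy, and eight times out of ten that misses by 1.6 kcal/mol or less; of the 82 ranked pairs the ranking survives in 77; for a single reaction energy the median shift is 16.9 kcal/mol: at least twice a difference's 1.0 kcal/mol; the counts compare one setting with the other and give no verdict on the harmonic treatment.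

The rule, applied to this pair, misses by 3.1 kcal/mol, outside the 1.6 kcal/mol allowed; and a ranking is possible in free energy (the hydrogen member lower) but not in electronic energy.

How often such an estimate holds was counted on some computed cases of the class; for further cases it may hold less often.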